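How high is the barrier when the amide bond turns in these two compounds? Take compound P, `Cc1c(ccc[c:4]1[N:5]([C:1](=[O:2])COc1onc(C(F)(F)F)c1C)[CH3:3])C`, and compound Q, `n1[nH]c2c(cccc2)c1-c1[nH]c2c(c1)n[c:6]([N:8]([C:7](=[O:9])C)[CH3:10])cc2`. Each shows a turn about the bond from carbon to nitrogen of an N-aryl amide. At the moving part the drawings share a pattern: a carbonyl carbon sits on a nitrogen that also carries a methyl group and an aromatic ring carbon. In compound P, C1 bears O2, and N5 carries C3 and C4; in compound Q, C7 bears O9, and N8 carries C10 and C6. The structures and energies come from a neural network potential named OrbMol v2. The aromatic side is where the moving parts part ways. C4 belongs to a benzene ring, with a methyl group on one neighbouring ring carbon, a second methyl group on the carbon beyond it, and hydrogen on the other neighbour. C6 belongs to a pyridine ring fused to a pyrrole ring, with the ring nitrogen on one side and a carbon bearing hydrogen on the other. On the carbonyl side, C7 carries a methyl group, while C1 carries a methylene group joined through oxygen to a five-membered ring with oxygen and nitrogen side by side. That ring bears methyl and trifluoromethyl groups, and the pyrrole ring of compound Q bears an indazole. These molecules differ in more than the groups next to the axis. Now follow each compound through the turn. Before the turn C3 of compound P stands on the side of O2, and after the turn C4 does. C1-N5 of compound P goes from 1.36 Å before the turn to 1.43 Å at the transition state and to 1.36 Å after the turn. Before the turn C10 of compound Q stands on the side of O9, and after the turn C6 does. Before the turn C7-N8 of compound Q is 1.37 Å, at the saddle point 1.44 Å, after the turn 1.38 Å. A turn about N8-C6 of compound Q comes with the motion. OrbMol v2 aims to copy ωB97M-V/def2-TZVPD. Now for the energies of these two paths. The zero is the starting form, in gas-phase electronic energy. The computation shows a barrier of 18.7 kcal/mol for compound P and a 12.8 kcal/mol barrier for compound Q. One starting conformer of each molecule was followed. The end of compound P lies 5.3 kcal/mol above the start. The end minus the start of compound Q is 0.1 kcal/mol, too little to call one the lower. A single saddle point was computed in each molecule, and others may exist. Now set the two compounds side by side. From compound Q to compound P the barrier goes up by 5.9 kcal/mol.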